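`C1CC1/[CH:7]=[CH:1]/[CH:2]=[CH2:9].C[N:3]=[O:4]>>C[N:3]1[C@H:7](C2CC2)[CH:1]=[CH:2][CH2:9][O:4]1`

`[CH2:7]=[CH:1][CH:2]=[CH2:9].C[N:3]=[O:4]>>C[N:3]1[CH2:7][CH:1]=[CH:2][CH2:9][O:4]1`

The two reactions shown share their class: either one, taken from left to right as drawn, is a hetero-Diels-Alder reaction of a diene with a heterodienophile.

One group separates the two drawings: C7 carries a cyclopropyl ring in the cyclopropyl member and a hydrogen in the hydrogen member. The left-hand side of each reaction holds two molecules. One is a diene, a chain of four carbons running C7, C1, C2, C9, with a double bond at each end of the chain. The other is a nitroso compound, with a methyl group on N3 and a double bond between N3 and O4. The right-hand side holds one molecule, a six-membered ring made up of N3, C7, C1, C2, C9 and O4. The changes in bonding are the same in both members. C7-N3 and C9-O4 are new bonds. C1-C2 rises to a double bond. C7-C1, C2-C9 and N3-O4 each drop to a single bond, and their double bonds are gone. The changed group sits directly on an atom whose bonds change: on the left-hand side on C7 at one end of the diene, and on the right-hand side on C7 in the ring, the carbon bonded to N3.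

The level B3LYP-D3(BJ)/def2-SVP and electronic energy are common to the four reaction energies; the four numbers rest on the structures optimised in the gas phase; lower means further towards the negative; at 1.0 kcal/mol or less apart, two reaction energies are too close to call; a reaction energy is, for both members, the difference between the separate, relaxed molecules of the two sides, left-hand side subtracted from right-hand side.

The reaction energies in the gas phase are -31.7 kcal/mol (the cyclopropyl member) and -36.1 kcal/mol (the hydrogen member): a difference of 4.4 kcal/mol, and the hydrogen member lies lower.

Taken in a conductor-like polarizable continuum model of acetonitrile, the reaction energy is -29.9 kcal/mol in the cyclopropyl member's case and -34.7 kcal/mol in the hydrogen member's; the hydrogen member's reaction energy is the lower of the two, by 4.8 kcal/mol.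

Run the hydrogen member's reaction forwards and the cyclopropyl member's backwards, on paper: the energy of that exchange is the hydrogen member's reaction energy less the cyclopropyl member's.

Putting the conductor-like model of acetonitrile in place of the gas phase shifts the cyclopropyl member's reaction energy by +1.8 kcal/mol and the hydrogen member's by +1.4 kcal/mol: the difference goes from -4.4 kcal/mol to -4.8 kcal/mol, a change of 0.4 kcal/mol.

For 479 pairs from 470 reactions of the class, a reaction energy shifts by 2.1 kcal/mol in the median, a difference by 0.6 kcal/mol (sizes only); eight in ten differences change by 1.3 kcal/mol at most; for the 337 pairs that can be ranked in the gas phase, the ranking in the conductor-like model of acetonitrile is the same in 318, reversed in 1 and too close to call in 18; that count includes this pair.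

If the pair is a new one of this class, estimate the difference in the conductor-like model of acetonitrile by the one in the gas phase; eight times out of ten the two lie within 1.3 kcal/mol; the ranking is kept in 318 of 337 ranked pairs; one reaction energy alone shifts by 2.1 kcal/mol in the median, at least double the 0.6 kcal/mol of a difference; the 1.3 kcal/mol reflects how the differences scatter, not how accurate the continuum model is.

This pair: a change of 0.4 kcal/mol in the difference, within the 1.3 kcal/mol that covers eight pairs in ten; in the gas phase as in the conductor-like model of acetonitrile, the lower reaction energy belongs to the hydrogen member.

How often such an estimate holds was counted on some computed cases of the class; for further cases it may hold less often.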